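`[CH:4]#[N+:5][S-:8].C[C:6](C)=[CH:7]C=O>>C[C:6]1(C)[CH:4]=[N:5][S:8][C@@H:7]1C=O`

`FC(F)[C:4]#[N+:5][S-:8].C[C:6](C)=[CH:7]C=O>>C[C:6]1(C)[C:4](C(F)F)=[N:5][S:8][C@H:7]1C=O`

The two reactions shown share their class: either one, taken from left to right as drawn, is a 1,3-dipolar cycloaddition of a nitrile sulfide to an alkene.

The single change between the two drawings stands on C4: the hydrogen member has a hydrogen atom there, the difluoromethyl member a difluoromethyl group. The left-hand side of each reaction holds two molecules. One is the nitrile sulfide, a chain of C4, N5 and S8 with a triple bond C4-N5, a formal positive charge on N5 and a formal negative charge on S8. The other is the alkene, with a double bond C6-C7, two methyl groups on C6 and an aldehyde group on C7. The right-hand side of each reaction is one neutral molecule built on a five-membered ring. The ring runs through C6, C4, N5, S8 and C7, and C7 is bonded to C6. In both members two bonds form, C4-C6 and S8-C7. C4-N5 drops to a double bond, and C6-C7 drops to a single bond. The two formal charges are gone, and no bond between two atoms is gone outright. The changed group is bonded to C4 on the left-hand side and on the right-hand side, so on each side it stands directly on an atom whose bonds change: C4 carries the new bond C4-C6 and the bond C4-N5.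

The level B3LYP-D3(BJ)/def2-SVP and the gas phase are common to the four reaction energies; which member has the lower, that is the more negative, reaction energy is said only for differences above 1.0 kcal/mol; for both members the reaction energy is taken between the separate, relaxed molecules of the two sides, right-hand side less left-hand side; neither kind of energy has structures of its own: structures and harmonic frequencies are those of B3LYP-D3(BJ)/def2-SVP; the conditions behind a free energy are an ideal gas at 1 atm for each molecule, and 298.15 K; where two molecules become one, the free motion of two is traded for vibration in one, and the entropy so lost puts the reaction energy in free energy above the electronic one.

In electronic energy the hydrogen member shows a reaction energy of -39.1 kcal/mol, the difluoromethyl member one of -46.3 kcal/mol; the difluoromethyl member's reaction energy is the lower of the two, by 7.2 kcal/mol.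

The hydrogen member has a reaction energy of -22.4 kcal/mol in free energy, the difluoromethyl member one of -27.4 kcal/mol; the difluoromethyl member's reaction energy is the lower of the two, by 5.0 kcal/mol.

The difluoromethyl member's reaction energy less the hydrogen member's equals the energy of an exchange on paper, in which the difluoromethyl member's reaction runs forwards and the hydrogen member's backwards.

As the kind of energy changes, the hydrogen member's reaction energy shifts by +16.7 kcal/mol, the difluoromethyl member's by +18.9 kcal/mol; with its sign, the difference is -7.2 kcal/mol before and -5.0 kcal/mol after the change, 2.2 kcal/mol apart.

For this class the count runs over 1,131 pairs, which draw on 621 reactions: a reaction energy shifts by 17.4 kcal/mol in the median, a difference by 0.7 kcal/mol (sizes only); eight in ten differences change by 1.4 kcal/mol at most; 879 pairs can be ranked in electronic energy, and in free energy the ranking is unchanged in 802, reversed in none and lost, as too close, in 77; that count includes this pair.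

Looking ahead to the next pair of this class, carry the difference in electronic energy over unchanged; eight times out of ten the difference in free energy lies within 1.4 kcal/mol of that; in 802 of the 879 ranked pairs the lower member stays the same; one reaction energy alone shifts by 17.4 kcal/mol in the median, at least double the 0.7 kcal/mol of a difference; the accuracy of the harmonic treatment is not what these counts test.

This pair's own difference changes by 2.2 kcal/mol between the two settings, outside the rule's 1.4 kcal/mol; in electronic energy as in free energy, the lower reaction energy belongs to the difluoromethyl member.

How often such an estimate holds was counted on some computed cases of the class; for further cases it may hold less often.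

On the same geometries the more reliable ωB97M-V/def2-TZVP gives electronic reaction energies of -49.1 kcal/mol for the hydrogen member and -56.6 kcal/mol for the difluoromethyl member.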